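Start with what sits on the atoms that react, and read it off the whole reaction as drawn: `CC[C:3](=O)[N:9](C)/[CH:5]=[N:4]/C1OCCO1>>CC[C:3](=O)[N:4](C1OCCO1)/[CH:5]=[N:9]/C`. The step drawn here, read from left to right, is a 1,3-shift of an acyl group between the two nitrogens of an amidine. What does the reactant carry at these atoms? N9 bears a methyl group and the acyl group, whose carbonyl carbon C3 also holds an ethyl group. C5 bears one hydrogen and links the two nitrogens, with a single bond to N9 and a double bond to N4. And what do you find on N4? Beyond C5 it bears a five-membered ring with two oxygens, attached through the ring carbon that lies between those oxygens. Which bonds change? You can read them off the drawing: C3-N9 breaks and C3-N4 forms. C5-N4 drops to a single bond, and N9-C5 rises to a double bond. What is new in the product? N4 now bears the acyl group, and N9, with its methyl group, is the doubly bonded nitrogen. The two barriers are taken from the reactant at its lowest located minimum; one level serves throughout, B3LYP-D3(BJ)/def2-SVP in the gas phase, for geometries and harmonic frequencies too; in this class one molecule passes through the saddle point. At absolute zero the vibrations still hold energy, the zero-point energy; its change up to the saddle point corrects the electronic barrier. The correction of -1.6 kcal/mol carries this step's electronic barrier, 37.1 kcal/mol, to the barrier with zero-point energy, 35.5 kcal/mol. -1.8 kcal/mol is the median correction over 86 of the class's steps, and -2.1 kcal/mol to -1.4 kcal/mol holds four in five of them; the step told here lies inside that range. On a further step of the class take 1.8 kcal/mol off the electronic barrier and keep a margin of 0.4 kcal/mol: that held in at least four of five counted steps. Checked on this step itself: 35.3 kcal/mol from the rule, 35.5 kcal/mol from the calculation, a distance of 0.2 kcal/mol, inside the margin.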